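Notes to self on `C[CH:4]([CH:9]=O)[CH2:1][O:2]N>>C[CH:4]=[CH2:1].N[O:2][CH:9]=O`. Start with what the drawing shows. The reactant `C[CH:4]([CH:9]=O)[CH2:1][O:2]N` has C4 in the middle, and C4 bears a methyl group, the formyl carbon C9 and the methylene C1. C1 is bonded to O2, and O2 carries an amino group. The products are propene, `C[CH:4]=[CH2:1]`, and `N[O:2][CH:9]=O`, where the formyl carbon now sits on O2.

The bookkeeping is short. C9-O2 forms. C4-C9 breaks and C1-O2 breaks. C4-C1 rises to a double bond. The reacting atoms C9, C4, C1 and O2 make a ring of four atoms at the transition state.

What would one say from the structures alone? The forecaster reasoned that a four-center rearrangement has poor orbital overlap and pays a distortion price, so the barrier should be above that of six-center processes. The forecaster thought that the amino group makes O2 a good nucleophile and that the aldehyde carbon C9 is the electrophile. It reasoned that attack of O2 on C9 would therefore open the step. The ring was expected to collapse only once the new bond was substantially built, with C1-O2 stretching and C4-C9 breaking in a trailing phase. The forecaster pictured an addition-like stage and then a fragmentation-like stage, though it expected only one saddle point. The forecaster judged that the saddle would be midway between reactant and products, since the addition should be advanced there while the cleavages should be only partly developed.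

Now the calculation. Conventions, so that I do not have to look them up again: barriers are counted from the minimum at the reactant end of the path; unless something else is named they are given in electronic energy, in the gas phase, at B3LYP-D3(BJ)/def2-SVP. Also, by bond order is meant the Wiberg bond order in the IAO basis, by charge the IAO charge.

The point near the start of the stretch tells where the four ring atoms stand, and the thing to look at is the distance from O2 to the formyl carbon: at 4% of the stretch of the path in which the bonds change the electronic energy at B3LYP-D3(BJ)/def2-SVP in the gas phase is 10.2 kcal/mol above the minimum at the reactant end of the path, with C9-O2 at 2.18 Å (bond order 0.11), C4-C9 at 1.54 Å (0.95), C1-O2 at 1.44 Å (0.94).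

Next question: how high is the top? The path goes over a 57.7 kcal/mol barrier in electronic energy above the minimum at the reactant end of the path at B3LYP-D3(BJ)/def2-SVP in the gas phase. A single-point energy on the same geometry yields a 61.7 kcal/mol barrier in electronic energy above the minimum at the reactant end of the path at ωB97M-V/def2-TZVP//B3LYP-D3(BJ)/def2-SVP in the gas phase. On the height, the blind forecast of 44.0 kcal/mol for the barrier in electronic energy above the minimum at the reactant end of the path at B3LYP-D3(BJ)/def2-SVP in the gas phase lies 13.7 kcal/mol under the calculated value.

Where on the path does that top lie? The transition state comes at 65% of the stretch of the path in which the bonds change. The blind forecast that the transition state would be central holds: judged by how far the bond changes have come, the transition state is central.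

Past the top, look at the same three bonds again, and at what remains of the two old ones: at 76% of the stretch of the path in which the bonds change the electronic energy at B3LYP-D3(BJ)/def2-SVP in the gas phase is 52.9 kcal/mol above the minimum at the reactant end of the path, with C9-O2 at 1.54 Å (bond order 0.77), C4-C9 at 2.06 Å (0.27), C1-O2 at 2.06 Å (0.15).

How is the change spread over the path? For the new bond, C9-O2 reaches half of its change at 58% of the stretch of the path in which the bonds change. For the bond from O2 to the methylene carbon, C1-O2 reaches half of its change at 58% of that stretch. For the carbon-carbon bond to the formyl group, C4-C9 reaches half of its change at 64% of that stretch.

Now the sequence. The blind forecast that C9-O2 would change before C1-O2 along the path stays open: the calculation does not settle it.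

That leaves the number of stages: the forecast that the path would run in two stages does not hold: along the path the bonds change in one stage.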